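`O=c1o[cH:6][cH:9][cH:2][cH:1]1.CO[CH:8]=[CH2:3]>>CO[C@H:8]1[C@@H:1]2C(=O)O[C@@H:6]([CH:9]=[CH:2]2)[CH2:3]1`

`O=c1o[cH:6][cH:9][cH:2][cH:1]1.C1CC1[CH:8]=[CH2:3]>>O=C1O[C@@H:6]2[CH:9]=[CH:2][C@H:1]1[C@@H:8](C1CC1)[CH2:3]2`

Each of the two reactions drawn here, read from left to right, is a Diels-Alder reaction of a 2-pyrone with an alkene.

The single change between the two structures is the group on C8 of the alkene: a methoxy group in the methoxy member, a cyclopropyl group in the cyclopropyl member. The methoxy oxygen is bonded directly to C8; in the cyclopropyl member, one carbon of the three-membered ring is. C8 is itself a reacting atom, so the varied group stands on an atom that gains a bond. The other alkene carbon, C3, is a methylene end. Both members share the pyrone, a six-membered ring of five carbons and one oxygen. Its carbonyl carbon lies between that oxygen and C1, and the ring runs on through C2 and C9 to C6, which closes back to the oxygen. In both reactions two bonds form, C1-C8 and C6-C3, and no bond breaks. C1-C2, C9-C6 and C8-C3 each drop to a single bond, while C2-C9 rises to a double bond. Each product is bicyclic: three two-atom bridges join C1 and C6. These bridges are C2 and C9, C8 and C3, and the carbonyl carbon with the ring oxygen.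

Two barriers that lie 1.0 kcal/mol or less apart count as too close to call; no structure is optimised anew for either level: the geometries are those of B3LYP-D3(BJ)/def2-SVP; both members' barriers are counted from the separated molecules; every barrier below is an electronic energy in the gas phase.

At B3LYP/def2-SVP the calculation gives 23.6 kcal/mol for the methoxy member and 26.3 kcal/mol for the cyclopropyl member: the methoxy member has the lower barrier, by 2.7 kcal/mol.

The methoxy member comes to a barrier of 15.6 kcal/mol at B3LYP-D3(BJ)/def2-SVP, the cyclopropyl member to one of 16.4 kcal/mol; with 0.8 kcal/mol between the two, the barriers are too close to call.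

With the change of level the methoxy member's barrier moves by -8.0 kcal/mol and the cyclopropyl member's by -9.9 kcal/mol; the gap between the two, counted as the cyclopropyl member's barrier less the methoxy member's, changes from +2.7 kcal/mol to +0.8 kcal/mol, by 1.9 kcal/mol.

Across 178 counted pairs of 125 reactions in this class, by size, the median move is 11.0 kcal/mol for a barrier and 0.8 kcal/mol for a gap, and eight gaps of ten move by 1.4 kcal/mol or less; the order that is called at B3LYP/def2-SVP, in 122 pairs, stands at B3LYP-D3(BJ)/def2-SVP in 107, is turned round in 1 and is too close to call in 14; this pair is among those counted.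

When a further pair of the class is taken up, the estimate of the gap at B3LYP-D3(BJ)/def2-SVP is the gap at B3LYP/def2-SVP, to within 1.4 kcal/mol in eight cases of ten; against a gap's 0.8 kcal/mol, a barrier's own median move is 11.0 kcal/mol: twice as much or more; the 1.4 kcal/mol comes from the spread of the gaps' moves and says nothing of the error of either level.

The gap of this pair moves by 1.9 kcal/mol, which lies beyond the 1.4 kcal/mol that covers eight cases of ten; and the order that is called at B3LYP/def2-SVP cannot be called at B3LYP-D3(BJ)/def2-SVP.

How often such an estimate holds was counted on some computed cases of the class; for further cases it may hold less often.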